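`c1cc([C:6]2=[CH:5][CH2:1][S:2][CH:4]=[CH:3]2)co1`

Notes to self on this furan-bearing thiopyran. Reading the ring off the drawing: S2 sits between C1 and C4, and C1 is the saturated methylene carbon, with C5 as its other neighbour. C3 is the other neighbour of C4. The furan ring hangs on C6, the ring carbon bonded to both C5 and C3.

The reaction as drawn: `c1cc([C:6]2=[CH:5][CH2:1][S:2][CH:4]=[CH:3]2)co1>>c1cc(/[C:6](=[CH:3]/[CH:4]=[S:2])[CH:5]=[CH2:1])co1`.

As drawn, from left to right, this step is a six-electron ring opening of a 2H-thiopyran, in which the bond from sulfur to the saturated ring carbon breaks, to an open-chain thiocarbonyl compound with a cis middle double bond.

Setting the two sides against each other, S2-C1 breaks. S2-C4 rises to a double bond, C1-C5 rises to a double bond and C6-C3 rises to a double bond. C5-C6 drops to a single bond and C3-C4 drops to a single bond. In the product C1 is the methylene end of a vinyl group on C6, and C4 is the thiocarbonyl carbon bonded to S2.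

From these structures alone, what would one expect? The forecaster pictured a single concerted motion, with the ring bonds shifting in step with the stretch of S2-C1, and it expected a path in one stage. The forecaster expected the open chain to lie above the ring since a carbon-sulfur double bond should make a poor pi bond; it reasoned that the transition state would therefore resemble the product and be late. The forecaster reasoned that the barrier should lie below that of the all-carbon ring since the carbon-sulfur single bond should be weaker. The barrier should also lie above that of the oxygen analogue since the thiocarbonyl group formed would not be strongly stabilized.

Now along the path. What follows is electronic energy at B3LYP-D3(BJ)/def2-SVP in the gas phase, with each barrier counted from the minimum at the reactant end of the path, wherever nothing else is named. Charges are IAO charges and bond orders are Wiberg bond orders in the IAO basis. Following S2-C1 in the calculation, the point at 1% of the stretch of the path in which the bonds change has an electronic energy at B3LYP-D3(BJ)/def2-SVP in the gas phase of 4.7 kcal/mol above the minimum at the reactant end of the path, with 1.97 Å for S2-C1 (bond order 0.94).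

Where does the transition state lie? 68% of the stretch of the path in which the bonds change lies before the transition state. The blind forecast that the transition state would be late holds: judged by how far the bond change has come at the transition state, 77% (under 40% early, over 60% late), the transition state is late; the per cent of the stretch says where it lies on the way, which is another measure.

Staying with S2-C1, the point at 68% of the stretch of the path in which the bonds change has an electronic energy at B3LYP-D3(BJ)/def2-SVP in the gas phase of 22.5 kcal/mol above the minimum at the reactant end of the path, with 2.63 Å for S2-C1 (bond order 0.28). The step as drawn carries a 20.7 kcal/mol reaction energy in electronic energy between the minima at the two ends of the path at B3LYP-D3(BJ)/def2-SVP in the gas phase.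

What shape does the path take? The blind forecast that the path would run in one stage holds: along the path the bonds change in one stage.

And S2-C1 on its own? S2-C1 reaches half of its change at 47% of the stretch of the path in which the bonds change.

How high is the barrier? The calculation comes to a barrier that comes to 30.6 kcal/mol in electronic energy above the minimum at the reactant end of the path at ωB97M-V/def2-TZVP//B3LYP-D3(BJ)/def2-SVP in the gas phase. Alongside it stands a barrier that comes to 22.5 kcal/mol in electronic energy above the minimum at the reactant end of the path at B3LYP-D3(BJ)/def2-SVP in the gas phase. The blind forecast of 29.0 kcal/mol for the barrier in electronic energy above the minimum at the reactant end of the path at B3LYP-D3(BJ)/def2-SVP in the gas phase proved 6.5 kcal/mol too high.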